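Start with the groups on the reacting atoms in `CC(C)(C)[N+:7](=[CH2:4])[O-:6].C[CH:3]=[CH2:8]>>CC(C)(C)[N:7]1[CH2:4][C@H:3](C)[CH2:8][O:6]1`. In the left partner, N7 carries a tert-butyl group, a formal positive charge, the oxygen O6 with its formal negative charge, and the bare methylene end C4. In the right partner, C3 carries a methyl group and one hydrogen, and C8 is the bare methylene end of the double bond. As drawn, from left to right, this step is a 1,3-dipolar cycloaddition of a nitrone to an alkene. As drawn, C4-C3 forms and O6-C8 forms, while C4-N7 and C3-C8 each drop to a single bond. The tert-butyl group and the methyl group ride along unchanged. The product `C[C@@H]1CON(C(C)(C)C)C1` is a ring of five atoms. The path here runs through the exo transition state.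

The forecaster reasoned that the methyl group on C3 would slightly deactivate the alkene toward the nitrone. It also expected the methyl group to add cost at the new C4-C3 bond. The forecaster reasoned that the tert-butyl group on N7 would raise the barrier a little. On the reaction energy the forecaster reasoned that two pi bonds would be traded for two new single bonds. It thought one of them would be a strong carbon-carbon bond. It expected the product to lie below the two partners.

Before any energy, one line on the terms: the setting, unless another is named: electronic energy, ωB97M-V/def2-TZVP//B3LYP-D3(BJ)/def2-SVP, the gas phase, with a barrier measured from the separated molecules. The calculation gives this step a 15.3 kcal/mol barrier in electronic energy above the separated molecules at ωB97M-V/def2-TZVP//B3LYP-D3(BJ)/def2-SVP in the gas phase. The blind forecast of 16.0 kcal/mol for the barrier in electronic energy above the separated molecules at ωB97M-V/def2-TZVP//B3LYP-D3(BJ)/def2-SVP in the gas phase was 0.7 kcal/mol too high, which counts as a hit.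

Now the starting point of the count. The same saddle point also shows an 18.9 kcal/mol barrier in electronic energy above the complex of the two partners at ωB97M-V/def2-TZVP//B3LYP-D3(BJ)/def2-SVP in the gas phase. As for the distance between the two zeros, counted from the complex of the two partners the barrier in electronic energy at B3LYP-D3(BJ)/def2-SVP in the gas phase is 5.5 kcal/mol higher than counted from the separated molecules. One caution: in a basis of this size each partner borrows the other's basis functions once the two are close, which lowers the complex and the transition state by a few kcal/mol against the separated molecules (basis-set superposition).

Next, the level of theory. Side by side, keeping the structures of the saddle point and of the minima on both sides as B3LYP-D3(BJ)/def2-SVP gave them, the barrier in electronic energy above the separated molecules in the gas phase is 10.3 kcal/mol at B3LYP-D3(BJ)/def2-SVP, 17.2 kcal/mol at B3LYP/6-31G(d), 14.3 kcal/mol at M06-2X/6-311+G(d,p), 12.5 kcal/mol at PBE0-D3(BJ)/def2-TZVP and 15.3 kcal/mol at ωB97M-V/def2-TZVP. Taking the level of the geometries as the reference, from B3LYP-D3(BJ)/def2-SVP to B3LYP/6-31G(d)//B3LYP-D3(BJ)/def2-SVP the barrier, counted from the separated molecules, rises by 6.9 kcal/mol; both barriers are in electronic energy in the gas phase. The second comparison runs this way: from B3LYP-D3(BJ)/def2-SVP to M06-2X/6-311+G(d,p)//B3LYP-D3(BJ)/def2-SVP the barrier, counted from the separated molecules, rises by 4.0 kcal/mol; both barriers are in electronic energy in the gas phase. For the third, from B3LYP-D3(BJ)/def2-SVP to PBE0-D3(BJ)/def2-TZVP//B3LYP-D3(BJ)/def2-SVP the barrier, counted from the separated molecules, rises by 2.2 kcal/mol; both barriers are in electronic energy in the gas phase.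

Solvent comes last, with two continuum models for each of two solvents. At B3LYP-D3(BJ)/def2-SVP, in electronic energy, a conductor-like polarizable continuum model of acetonitrile in place of the gas phase raises the barrier, counted from the separated molecules, by 2.4 kcal/mol; at B3LYP-D3(BJ)/def2-SVP, in electronic energy, the SMD (solvation model based on density) continuum model of acetonitrile in place of the gas phase raises the barrier, counted from the separated molecules, by 1.7 kcal/mol. The second solvent comes next: at B3LYP-D3(BJ)/def2-SVP, in electronic energy, a conductor-like polarizable continuum model of toluene in place of the gas phase raises the barrier, counted from the separated molecules, by 1.3 kcal/mol; at B3LYP-D3(BJ)/def2-SVP, in electronic energy, the SMD (solvation model based on density) continuum model of toluene in place of the gas phase raises the barrier, counted from the separated molecules, by 1.1 kcal/mol.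

That leaves where the step leads. The step ends with a reaction energy that comes to -31.8 kcal/mol in electronic energy between the separate, relaxed molecules of the two sides at ωB97M-V/def2-TZVP//B3LYP-D3(BJ)/def2-SVP in the gas phase. The blind forecast of -28.0 kcal/mol for the reaction energy in electronic energy between the separate, relaxed molecules of the two sides at ωB97M-V/def2-TZVP//B3LYP-D3(BJ)/def2-SVP in the gas phase was 3.8 kcal/mol too high. The path shows a reaction energy that comes to -26.9 kcal/mol in electronic energy between the minima at the two ends of the path at ωB97M-V/def2-TZVP//B3LYP-D3(BJ)/def2-SVP in the gas phase. It also has a reaction energy that comes to -21.7 kcal/mol in electronic energy between the minima at the two ends of the path at B3LYP-D3(BJ)/def2-SVP in the gas phase.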